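`CO[C:3]1=[C:8](c2ccccn2)[CH2:6][O:1][C:5](=O)[CH2:9]1`

Reacting atoms as drawn, for later me: C3 carries a methoxy group, C8 carries a pyridine ring through the ring carbon next to its nitrogen, C6 and C9 are methylene carbons, and C5 is a carbonyl carbon. Whole step: `CO[C:3]1=[C:8](c2ccccn2)[CH2:6][O:1][C:5](=O)[CH2:9]1>>CO[C:3]([C:8](c1ccccn1)=[CH2:6])=[CH2:9].O=[C:5]=[O:1]`. As drawn, from left to right, this step is a retro-hetero-Diels-Alder loss of carbon dioxide from a 3,6-dihydro-2-pyranone to a diene. The left side is one molecule, a lactone with a ring of six atoms, five of them carbon and one oxygen, and one carbon-carbon double bond inside that ring. The right side is two molecules. One is the open-chain diene, with a backbone of four carbons running C9, C3, C8, C6 and a methylene group at each end. The other is carbon dioxide, made of C5, O1 and the carbonyl oxygen of the lactone. Two bonds break: C9-C5 and C6-O1. No new connection appears between atoms that were apart on the left side; what is new on the right side is double bonds. C9-C3 rises to a double bond, and C8-C6 rises to a double bond. O1-C5 rises to a double bond as well, giving carbon dioxide its second carbon-oxygen double bond. C3-C8 drops to a single bond, the link between the two double bonds of the diene. A reaction energy here is the product side's energy less the reactant side's, taken between the separate, relaxed molecules of the two sides; in this class one molecule becomes two; everything here is at B3LYP-D3(BJ)/def2-SVP in the gas phase, the geometries and harmonic frequencies too; each species counts as an ideal gas at 1 atm, 298.15 K. The correction of this step is -14.1 kcal/mol: its reaction energy is 4.7 kcal/mol in electronic energy and -9.4 kcal/mol in free energy. -11.3 kcal/mol is the entropy term by itself: splitting one molecule into two trades vibration for translation and rotation; the rest of the correction, -2.8 kcal/mol, is zero-point energy and thermal enthalpy. For the 8,144 computed steps of whatever class in which one molecule becomes two, the largest with 24 non-hydrogen atoms, the median correction is -15.1 kcal/mol, four in five from -17.1 kcal/mol to -13.3 kcal/mol; where no class is known, take 15.1 kcal/mol off the electronic reaction energy and keep a margin of 2.0 kcal/mol. The margin is too narrow for some kinds of splitting, though, which take off about 18 kcal/mol. For the 492 steps counted in this class alone the correction has a median of -14.5 kcal/mol and spans -15.2 kcal/mol to -13.7 kcal/mol in four cases of five; this step's own correction lies inside that range. The class's rule gives a further step's reaction energy in free energy as its electronic reaction energy less 14.5 kcal/mol, give or take 0.8 kcal/mol, that range's farthest reach from its median; what the margin covers is the correction's spread, not the error of a reaction energy. For this step the count of molecules alone leads to -10.4 kcal/mol, the calculation to -9.4 kcal/mol: a gap of 1.0 kcal/mol, inside the count's margin of 2.0 kcal/mol. With the class known, 4.7 kcal/mol less 14.5 kcal/mol comes to -9.8 kcal/mol, which leaves 0.4 kcal/mol to the computed -9.4 kcal/mol, inside the class's margin of 0.8 kcal/mol; on this step the class's rule is the closer of the two.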